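`COC(=O)[C:6](C#N)=[N+:1]=[N-:4].CC[C:5]#[CH:7]`

C6 carries an ester group and a cyano group next to its diazo nitrogens, C5 carries an ethyl group and C7 carries a hydrogen, as drawn in `COC(=O)[C:6](C#N)=[N+:1]=[N-:4].CC[C:5]#[CH:7]>>CC[C:5]1=[CH:7][N:4]=[N:1][C@:6]1(C#N)C(=O)OC`. The step drawn here, read from left to right, is a 1,3-dipolar cycloaddition of a diazo compound to an alkyne. On the left stands the diazo compound `COC(=O)[C:6](C#N)=[N+:1]=[N-:4]`, a methyl ester in which C6 is double-bonded to N1, N1 bears a positive charge and N4, at the end of the chain, bears a negative charge. Beside it stands `[CH:7]#[C:5]CC`, a four-carbon alkyne with its triple bond C5-C7 at the end of the chain. On the right stands one molecule, `CC[C:5]1=[CH:7][N:4]=[N:1][C@:6]1(C#N)C(=O)OC`, with a ring of five atoms and no formal charges. The new bond C6-C5 joins the diazo carbon to the inner alkyne carbon, and the new bond N4-C7 joins the end nitrogen to the end alkyne carbon. C6-N1 drops to a single bond. C5-C7 drops to a double bond inside the ring. No bond breaks outright as drawn, and no atom leaves. C6 now has four different neighbours, namely N1, C5, the ester carbon and the cyano carbon, and the product is drawn with a set configuration at that centre. All energies are electronic energies in the gas phase; by reaction energy is meant the difference between the separate, relaxed molecules of the two sides; one set of geometries, optimised at B3LYP-D3(BJ)/def2-SVP, serves both levels. From B3LYP/def2-SVP to B3LYP-D3(BJ)/def2-SVP this step's reaction energy goes from -33.4 kcal/mol to -41.3 kcal/mol; that is a shift of -7.9 kcal/mol. Over 479 counted steps of this class, the same change of level shifts the reaction energy by -7.3 kcal/mol in the median, by -9.5 kcal/mol to -5.5 kcal/mol in eight of ten; among those counted, this step lies inside that span. With a further step of this class in hand, the class's rule gives its reaction energy at B3LYP-D3(BJ)/def2-SVP as the one at B3LYP/def2-SVP less 7.3 kcal/mol, usually to within 2.2 kcal/mol (how far the span above reaches from its median); it is the shift's spread that the margin measures: how near either level comes to the true value is another matter. Worked on this step, -33.4 kcal/mol less 7.3 kcal/mol makes -40.7 kcal/mol; the value computed at B3LYP-D3(BJ)/def2-SVP is -41.3 kcal/mol, 0.6 kcal/mol away, inside the margin.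

How often such an estimate holds was counted on some computed cases of the class; for further cases it may hold less often.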